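Take the two partners as they are drawn. In `CCOC(=O)C[S:3]C`, S3 carries a methyl group and a methylene group, and that methylene is joined to the carbonyl carbon of an ethyl ester. In `C[CH2:6][Br:4]`, C6 is a methylene carbon that carries Br4 and a methyl group. The reaction as drawn is `CCOC(=O)C[S:3]C.C[CH2:6][Br:4]>>CCOC(=O)C[S@+:3](C)[CH2:6]C.[Br-:4]`. The step drawn here, read from left to right, is a bimolecular alkylation of a sulfide by an alkyl halide to a sulfonium salt. Two bonds are at stake: S3-C6 forms and C6-Br4 breaks. The sulfur on the right carries three carbon groups and a formal positive charge, and the bromide stands free with a negative one.

From these structures one would expect the sulfur lone pair to attack C6 from the side opposite Br4. The forecaster reasoned that the ester group one carbon from S3 would slightly weaken the sulfur as a donor and raise the barrier somewhat. It expected a single stage with one transition state, the new bond partly made and the old one partly broken. The forecaster pictured charge separating along the path and expected the transition state to lie past the midpoint. It reasoned that C6-Br4 would be stretched further than S3-C6 would be shortened, so that the departing bromide would run slightly ahead. It concluded that the transition state would be late.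

Now to the calculation. The level is B3LYP-D3(BJ)/ma-def2-SVP (with p functions on hydrogen) in a conductor-like polarizable continuum model of acetonitrile and the energies are given in electronic energy, unless something else is named; a barrier is counted from the complex of the two partners; the geometries were optimised in that medium too. Bond orders are Wiberg bond orders in the IAO basis and charges are IAO charges. The atoms to watch along the path are S3, C6 and Br4. For these three, 4% into the stretch of the path in which the bonds change, the electronic energy at B3LYP-D3(BJ)/ma-def2-SVP (with p functions on hydrogen) in a conductor-like polarizable continuum model of acetonitrile stands at 6.6 kcal/mol above the complex of the two partners; S3-C6 is 2.96 Å long (bond order 0.05), C6-Br4 is 2.15 Å long (0.86).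

Where along the stretch does the transition state lie? The transition state comes at 49% of the stretch of the path in which the bonds change. The blind forecast that the transition state would be late does not hold: the two forming and breaking bonds have made 48% of their change in bond order at the transition state, on average: by that measure (under 40% early, over 60% late) it is central; where it lies on the way, in per cent of the stretch, is another measure.

How high does it stand? The calculation finds a barrier in electronic energy above the complex of the two partners at ωB97M-V/def2-TZVP//B3LYP-D3(BJ)/ma-def2-SVP (with p functions on hydrogen) in a conductor-like polarizable continuum model of acetonitrile that comes to 22.5 kcal/mol. Beside it stands a barrier in electronic energy above the complex of the two partners at B3LYP-D3(BJ)/ma-def2-SVP (with p functions on hydrogen) in a conductor-like polarizable continuum model of acetonitrile that comes to 16.7 kcal/mol. The blind forecast of 22.0 kcal/mol for the barrier in electronic energy above the complex of the two partners at B3LYP-D3(BJ)/ma-def2-SVP (with p functions on hydrogen) in a conductor-like polarizable continuum model of acetonitrile lies 5.3 kcal/mol over the calculated value.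

As for the sequence of the two bonds, the blind forecast that C6-Br4 would change before S3-C6 along the path has the bond orders leaning in its favour: they put C6-Br4 ahead, though not by enough on every measure for a firm call. The forecast that the path would run in one stage holds: along the path the bonds change in one stage.

Once more on S3, C6 and Br4, 76% into the stretch of the path in which the bonds change, the electronic energy at B3LYP-D3(BJ)/ma-def2-SVP (with p functions on hydrogen) in a conductor-like polarizable continuum model of acetonitrile stands at 11.8 kcal/mol above the complex of the two partners; S3-C6 is 2.21 Å long (bond order 0.69), C6-Br4 is 2.84 Å long (0.14). At 76% of that stretch the path is not yet at its end: the energy there lies 19.9 kcal/mol above the minimum at the product end of the path. The calculation gives a reaction energy in electronic energy between the minima at the two ends of the path at B3LYP-D3(BJ)/ma-def2-SVP (with p functions on hydrogen) in a conductor-like polarizable continuum model of acetonitrile that comes to -8.1 kcal/mol.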